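`C[C:4](=[CH2:8])[C:2](Cl)=[CH2:5].c1coc([CH:1]=[O:7])n1`

Look at the ring of six reacting atoms in which the bonds change, C1, O7, C5, C2, C4 and C8, and find them in the reaction as drawn: `C[C:4](=[CH2:8])[C:2](Cl)=[CH2:5].c1coc([CH:1]=[O:7])n1>>C[C:4]1=[C:2](Cl)[CH2:5][O:7][C@H:1](c2ncco2)[CH2:8]1`. C8 and C5 are the two methylene ends of the diene, with the methyl group on C4 and the chlorine on C2. C1 and O7 are the carbon and the oxygen of the carbonyl group on the five-membered ring. Two bonds form, C8-C1 and C5-O7. C1-O7 drops to a single bond. C8-C4 drops to a single bond, C2-C5 drops to a single bond, and C4-C2 rises to a double bond. The saddle point between the two ends is an exo one.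

The step drawn here, read from left to right, is a hetero-Diels-Alder reaction of a diene with a heterodienophile.

How high is that saddle point? And does its height stay one number when you change the kind of energy, the level or the medium?

Let us fix a convention: unless the sentence names something else, read every energy as electronic energy at ωB97M-V/def2-TZVP on geometries from B3LYP-D3(BJ)/def2-SVP in the gas phase and every barrier as measured from the separated molecules. On that footing, the calculation gives a barrier of 23.4 kcal/mol in electronic energy above the separated molecules at ωB97M-V/def2-TZVP//B3LYP-D3(BJ)/def2-SVP in the gas phase.

Now walk through the kinds of energy. Bring in the zero-point energy and you have a barrier of 24.7 kcal/mol in electronic energy with zero-point energy above the separated molecules at ωB97M-V/def2-TZVP//B3LYP-D3(BJ)/def2-SVP in the gas phase. Go on to enthalpy and you reach a barrier of 24.2 kcal/mol in enthalpy above the separated molecules at ωB97M-V/def2-TZVP//B3LYP-D3(BJ)/def2-SVP in the gas phase.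

What is a free energy of activation? It is the height of the saddle point above the reactants in their standard state at a given temperature, the quantity that enters the rate constant of transition-state theory. With harmonic modes, the step faces a barrier of 37.6 kcal/mol in free energy (harmonic, 1 atm) above the separated molecules at ωB97M-V/def2-TZVP//B3LYP-D3(BJ)/def2-SVP in the gas phase. At the level of the geometries, the barrier, counted from the separated molecules, rises by 14.2 kcal/mol when free energy (harmonic, 1 atm) takes the place of electronic energy at B3LYP-D3(BJ)/def2-SVP in the gas phase. Treat the low modes after Grimme and you find a barrier of 38.4 kcal/mol in free energy (low modes after Grimme, 1 atm) above the separated molecules at ωB97M-V/def2-TZVP//B3LYP-D3(BJ)/def2-SVP in the gas phase. Take the other standard state and you have a barrier of 35.7 kcal/mol in free energy (harmonic, 1 M) above the separated molecules at ωB97M-V/def2-TZVP//B3LYP-D3(BJ)/def2-SVP in the gas phase and a barrier of 36.5 kcal/mol in free energy (low modes after Grimme, 1 M) above the separated molecules at ωB97M-V/def2-TZVP//B3LYP-D3(BJ)/def2-SVP in the gas phase.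

Now keep the geometries and change the level. In the calculation, the barrier in electronic energy above the separated molecules in the gas phase, always with the saddle point and the minima on both sides as optimised at B3LYP-D3(BJ)/def2-SVP, comes to 18.2 kcal/mol at B3LYP-D3(BJ)/def2-SVP, 17.4 kcal/mol at B3LYP-D3(BJ)/6-31G(d), 21.9 kcal/mol at ωB97X-D/def2-SVP and 23.4 kcal/mol at ωB97M-V/def2-TZVP. How far do the other levels stray from the one that supplied the geometries? With B3LYP-D3(BJ)/def2-SVP as the reference, B3LYP-D3(BJ)/6-31G(d)//B3LYP-D3(BJ)/def2-SVP moves the barrier, counted from the separated molecules, by no more than 0.8 kcal/mol, in electronic energy in the gas phase: the two values count as about the same. With B3LYP-D3(BJ)/def2-SVP as the reference, ωB97X-D/def2-SVP//B3LYP-D3(BJ)/def2-SVP gives a barrier, counted from the separated molecules, that is 3.7 kcal/mol higher, in electronic energy in the gas phase.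

And the medium? Two solvents come in, each through two models. Start with one solvent: at B3LYP-D3(BJ)/def2-SVP, in electronic energy, a conductor-like polarizable continuum model of toluene in place of the gas phase moves the barrier, counted from the separated molecules, by 0.4 kcal/mol: the two values count as about the same; likewise, at B3LYP-D3(BJ)/def2-SVP, in electronic energy, the SMD (solvation model based on density) continuum model of toluene in place of the gas phase moves the barrier, counted from the separated molecules, by 0.3 kcal/mol: the two values count as about the same. Then take the other solvent: at B3LYP-D3(BJ)/def2-SVP, in electronic energy, a conductor-like polarizable continuum model of acetonitrile in place of the gas phase moves the barrier, counted from the separated molecules, by 0.8 kcal/mol: the two values count as about the same; likewise, at B3LYP-D3(BJ)/def2-SVP, in electronic energy, the SMD (solvation model based on density) continuum model of acetonitrile in place of the gas phase moves the barrier, counted from the separated molecules, by 0.2 kcal/mol: the two values count as about the same.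

Where does the step lead? The path shows a reaction energy that comes to -19.1 kcal/mol in electronic energy between the minima at the two ends of the path at B3LYP-D3(BJ)/def2-SVP in the gas phase. The step has a reaction energy that comes to -22.1 kcal/mol in electronic energy between the minima at the two ends of the path at ωB97M-V/def2-TZVP//B3LYP-D3(BJ)/def2-SVP in the gas phase.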